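How high is the barrier for this step, and how long are the two changing bonds at its transition state: `N(C(c1n(C)c2ccc(Cl)[c:9](c2c1)[Cl:2])=O)C1(COC1)c1ccc([C@@H](c2cnccc2)C(O[C@@H](OC(=O)C)C)=O)cc1.C[S-:6]>>O=C(C)O[C@@H](C)OC([C@@H](c1ccc(cc1)C1(COC1)NC(=O)c1n(c2ccc(Cl)[c:9](c2c1)[S:6]C)C)c1cccnc1)=O.[Cl-:2]`?

Let us take that patiently, and begin where a forecaster began, with only the structures in hand. The forecaster thought that the ring around C9 was poorly activated, because the indole nitrogen donated electron density and no nitro or cyano group stood ortho or para to hold a negative charge.

Now read the drawing with me. C9 bears Cl2 and sits next to a carbon with a second chlorine. The methanethiolate brings its negative charge on S6. Comparing the two sides, C9-S6 forms, C9-Cl2 breaks, and chloride leaves. The step is an attack of an anion at an aromatic carbon that carries a halogen.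

Back to the forecaster and its weighing of that ring. The forecaster argued that the neighbouring chlorine would help modestly through induction. It reasoned that the amide carbonyl would offer some remote delocalisation and a favourable field. The forecaster judged that the poor activation outweighed this help, and it guessed a figure for the barrier from that balance.

For the geometry, the forecaster pictured one concerted transition state with sulfur attachment and chloride departure occurring at once. It expected substantial bonding to both the incoming and the outgoing group. C9-Cl2 should be stretched beyond its normal length, and C9-S6 should remain longer than in a finished aryl sulfide.

Now you can see what the calculation says. OrbMol v2 (a neural network potential) gave both geometries and energies. For all that comes now, gas-phase electronic energy is meant, measured from the complex of both partners, unless said otherwise.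

Your first question was the height. For this attack the calculation gives a barrier that comes to 8.9 kcal/mol. The blind guess of 26.0 kcal/mol for the barrier came out 17.1 kcal/mol too high. For the energy of the whole step, it has a reaction energy of -51.3 kcal/mol between the path's two minima, the products lying together as one complex. The barrier comes from one starting conformer.

Let us look at the saddle point itself. Wiberg bond orders and charges are from GFN2-xTB. The optimised structure has a bond order of 0.38 for C9-S6 in the transition state and a bond order of 0.92 for C9-Cl2. On charge, the methanethiolate has given up charge at the saddle point, and the substrate has taken up charge at the saddle point.

Next, take the bond that breaks. Its geometry shows C9-Cl2 of length 1.73 Å at the path's start, beside a C9-Cl2 separation of 1.78 Å at the saddle point. The forecast of 2.10 Å for C9-Cl2 came out 0.32 Å too long.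

Then take the bond that forms. The calculation yields C9-S6 at 1.77 Å at the path's product end, beside C9-S6 at 2.39 Å at the saddle. The forecast of 2.15 Å for C9-S6 came out 0.24 Å too short. The potential was fitted to ωB97M-V with def2-TZVPD. To match DFT on like steps, the energy of the saddle point was lowered by three tenths of a kcal/mol.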